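The structure is `[CH:4]1([C:1](=[O:5])[NH:6][c:8]2scc(-c3ccc(-c4ccccc4)cc3)[n:7]2)C[CH2:2]1`. Read from the open end, a phenyl ring is bonded to a benzene ring, and the opposite position of that ring carries a thiazole. In the thiazole, C8 lies between the sulfur and N7 and is bonded to N6. N6 holds H6 and the carbonyl carbon C1, which bears O5 and is bonded to C4 of a cyclopropyl group, whose ring also contains C2. The moving part is C1-N6, and no bond forms or breaks along the way.

What happens here is a turn about the carbon-nitrogen bond of an N-aryl amide. The answer sets a forecast beside a calculation. Behind both energies and geometries stands a neural network potential, OrbMol v2.

The forecaster saw the drawing, the kind of step and a note on the starting form, and no number. The start was read as the usual trans secondary amide, with C8 on the oxygen side, O5 within weakly attractive reach of the ring sulfur and the thiazole still conjugated with the nitrogen, and that made it an especially comfortable minimum. The end was taken as the cis form, in which the thiazole pressed against the cyclopropyl group, the sulfur–oxygen contact was lost and the bond dipoles lay less favourably, although the compact ring was thought to limit the clash by twisting a little. The barrier was traced to breaking the overlap between the nitrogen lone pair and the carbonyl. The electron-poor thiazole competing for that lone pair and the cyclopropyl group donating a little into the carbonyl were both held to weaken the amide resonance and bring the barrier beneath that of simple secondary amides. Against this, the forecaster weighed the lost sulfur–oxygen contact, which added to the climb from the start. At the saddle, N6 was pictured as going pyramidal while C1-N6 gave up its partial double-bond character and stretched.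

What does the calculation give? Barriers start from the first minimum, as gas-phase electronic energy. It finds a barrier of 13.8 kcal/mol. A single starting conformer lies behind the barrier. The step ends 1.7 kcal/mol above its start, which leaves 12.1 kcal/mol for the reverse step. The guess for the barrier, 16.5 kcal/mol, came out 2.7 kcal/mol too high. The forecast of 4.5 kcal/mol for the end minus the start ended up 2.8 kcal/mol too high.

Which atoms change places? In the first minimum C8 stands on the side of O5, and in the second minimum H6 does. The torsion O5-C1-N6-H6 is about -175° in the first minimum, 79° at the saddle and about 0° in the second minimum. At the transition state the dihedral angle O5-C1-N6-C8 comes to -55°; it is about 0° in the first minimum and about 175° in the second minimum. At the saddle point C8 and H6 straddle the carbonyl plane and lean toward O5.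

How does the axis respond? C1-N6 is 1.37 Å in the first minimum, 1.46 Å at the saddle and 1.40 Å in the second minimum. For the axis at the saddle point the guess was 1.44 Å, 0.02 Å too short. In the first minimum the angle sum at N6 is 360°, at the saddle point about 345°, in the second minimum 360°.

What else moves? The group joined through N6-C8 turns as well; the twist about N6-C8 (zero when flat) goes from about 5° in the first minimum to about 40° at the saddle and to about 15° in the second minimum. C1-C4 turns as well on the way; the dihedral angle O5-C1-C4-C2 is about 180° in the first minimum, 137° at the saddle and about -35° in the second minimum. C1-C4 goes from 1.49 Å in the first minimum to 1.47 Å at the transition state and to 1.48 Å in the second minimum. OrbMol v2 approximates ωB97M-V in def2-TZVPD. One path was followed here, from the first minimum to the second. Only one of the two ways over the top was calculated.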